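Bonds to make and break in `COC(=O)[C@@]1(SC)C[C@H:6]2[N:2]=[N:8][C@@H:3]1[CH:9]=[N:7]2>>COC(=O)[C@@]1(SC)C[CH:6]=[N:7][CH:9]=[CH:3]1.[N:8]#[N:2]`: no two atoms that start apart get joined, and the two to break are C3-N8 and N2-C6. That cuts N2 and N8 out of the molecule as dinitrogen, and N8-N2, a double bond in the reactant, ends up as its triple bond. Note to self on the reactant: it is one neutral molecule, with C3 and C6 each carrying one hydrogen and linked to each other three ways, every link two atoms long. Link one is N8 and N2, with N8 on C3 and N2 on C6. Link two is C9 and N7, doubly bonded, with C9 on C3 and N7 on C6; C9 carries a hydrogen. Link three is all carbon: a methylene on C6 and, on C3, a quaternary carbon holding a methyl ester group and a methylthio group. In the part left behind, C3-C9 rises to a double bond, C6-N7 rises to a double bond, and N7-C9 drops to a single bond. Beside dinitrogen comes a six-membered ring with N7 as its one nitrogen, where C3 and C6 each now bear one hydrogen and two ring neighbours.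

We have computed 30 reactions of this reaction's class ourselves and counted them into a card (the numbers of one class's reactions, counted together); as drawn, each of them is a retro-Diels-Alder loss of dinitrogen from the bridged adduct of an azine and an alkene or allene; these reactions all start from the adduct of 3-methyl-1,2,4,5-tetrazine, pyridazine or a 1,2,4-triazine, and a monosubstituted alkene, an (E)-1,2-disubstituted alkene, a 1,1-disubstituted alkene or a cyclopropene; they have 13 to 15 non-hydrogen atoms in all. Energies are electronic energies at ωB97M-V/def2-TZVP//B3LYP-D3(BJ)/def2-SVP in the gas phase; a barrier counts from the minimum at the reactant end of the path. With 10.2 kcal/mol as their median, eight of ten of the card's barriers fall between 9.3 kcal/mol and 12.6 kcal/mol. On its own members, one left out at a time, the card's estimate errs by 1.1 kcal/mol on the mean and stays within two kcal/mol for 83% of them. Estimated from the other members alone, this reaction's barrier is 10.2 kcal/mol. Calculated, this reaction's barrier is 10.7 kcal/mol. This reaction's barrier falls inside the span of eight of ten of the card's barriers. Estimate and calculation lie 0.5 kcal/mol apart, the estimate too low; on the mean the card errs by 1.1 kcal/mol, so this miss is the smaller. The two breaking bonds go by length on the card: the shorter of each reaction with the shorter ones, the longer with the longer; at the saddle point, for the shorter breaking bond (N2-C6 here) eight of ten of the card's reactions have 1.77 Å to 1.81 Å, the card estimates 1.80 Å, and the calculation gives 1.77 Å; for the longer breaking bond (C3-N8 here) eight of ten of the card's reactions have 1.83 Å to 1.88 Å, the card estimates 1.84 Å, and the calculation gives 1.88 Å.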